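Bonds to make and break in `C[C:8]1=[CH:7][CH2:10][C:3](c2cc(F)cc(F)c2)=[CH:1][CH2:9]1>>C[c:8]1[cH:7][cH:10][c:3](-c2cc(F)cc(F)c2)[cH:1][cH:9]1.[H][H]`: H10-H9 forms, while H10-C10 and C9-H9 break. As drawn, from left to right, this step is a loss of dihydrogen from a cyclohexa-1,4-diene to an arene.

Note to self on the reactant: it has one non-aromatic six-membered carbocycle, drawn with two ring double bonds, C7-C8 and C1-C3. Between them stand two ring methylene carbons, C10 and C9, each with two hydrogens. H10 on C10 and H9 on C9 are the ones that leave; the other hydrogen on each of these carbons stays in place. C10 and C9 lie opposite each other across the ring, so the departing pair comes from two different carbons and ends up as one molecule. Substituents: C8 carries a methyl group, C3 carries a phenyl ring with fluorine atoms at both meta positions, and C7 and C1 each carry one hydrogen. Walking round the ring, C10 has C7 on one side and C3 on the other, and C9 has C1 on one side and C8 on the other. So each carbon that gives up a hydrogen has one neighbour with a substituent and one neighbour bearing a plain hydrogen.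

Ring bonds: C10-C7, C10-C3, C8-C9 and C9-C1, all drawn single in the reactant, gain double-bond character. C7-C8 and C1-C3 drop in bond order. New in the product is the arene ring, with C10 and C9 now holding one hydrogen apiece and the methyl group and the fluorinated phenyl ring para to each other at C8 and C3, plus a free dihydrogen molecule made of H10 and H9.

The geometries come from B3LYP-D3(BJ)/def2-SVP; the barriers, electronic energies in the gas phase, count from the reactant at its lowest located minimum. This step's barrier reads 46.5 kcal/mol at B3LYP-D3(BJ)/def2-SVP and 50.1 kcal/mol at ωB97M-V/def2-TZVP, a move by +3.6 kcal/mol. The 73 steps of its class computed alike show +3.6 kcal/mol in the median for that change, eight of ten between +3.2 kcal/mol and +4.0 kcal/mol: this step lies inside that span. In eight of ten or more of these steps the class's median, added to the barrier at B3LYP-D3(BJ)/def2-SVP, gave the barrier at ωB97M-V/def2-TZVP to within 0.4 kcal/mol: on a next step of the class computed alike allow for that much. For this step too the sum came within the allowance: 50.1 kcal/mol, 0.0 kcal/mol from its barrier at ωB97M-V/def2-TZVP.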